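Bonds first, and I read them off the drawing: `COc1cccc(/[CH:9]=[CH:5]/[CH2:8][O:1][C:4](SC)=[S:2])c1>>COc1cccc([C@H:9]([CH:5]=[CH2:8])[S:2][C:4](SC)=[O:1])c1`. S2-C9 forms. O1-C8 breaks.

Now I walk along the chain. S2 sits on C4. C4 also carries O1 and the methylthio group. O1 sits on C8, C8 on C5, C5 on C9, and C9 bears the methoxyphenyl ring. That settles the rest of the bookkeeping. C4-O1 rises to a double bond, and S2-C4 drops to a single bond. C8-C5 rises to a double bond, and C5-C9 drops to a single bond. The product ends in a methylene, C8.

As drawn, from left to right, this step is a [3,3] rearrangement of an O-allylic thiono compound to the S-allylic thiolo compound, drawn as one step.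

I take the reactant, the product and the saddle point between them as optimised at B3LYP-D3(BJ)/def2-SVP in the gas phase. The calculation has a boat at that saddle point: the six reacting atoms form a ring, lying roughly as in the boat form of cyclohexane. Every other level is a single point on those geometries. So I have three questions. What does each other level do to the barrier? How high is the barrier at each level? What is the reaction energy at each?

The setting, unless another is named: electronic energy, B3LYP-D3(BJ)/def2-SVP, the gas phase, with a barrier measured from the reactant at its lowest located minimum.

I take the shifts one level at a time. In electronic energy in the gas phase, the change from B3LYP-D3(BJ)/def2-SVP to B3LYP/6-31G(d)//B3LYP-D3(BJ)/def2-SVP raises the barrier, counted from the reactant at its lowest located minimum, by 4.9 kcal/mol. I move on to the remaining level. In electronic energy in the gas phase, the change from B3LYP-D3(BJ)/def2-SVP to PBE0-D3(BJ)/def2-TZVP//B3LYP-D3(BJ)/def2-SVP raises the barrier, counted from the reactant at its lowest located minimum, by 3.1 kcal/mol.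

Now I want the heights themselves, in the same order of levels. The barrier in electronic energy above the reactant at its lowest located minimum in the gas phase, always with the saddle point and the minima on both sides as optimised at B3LYP-D3(BJ)/def2-SVP, comes to 23.1 kcal/mol at B3LYP-D3(BJ)/def2-SVP, 28.0 kcal/mol at B3LYP/6-31G(d) and 26.2 kcal/mol at PBE0-D3(BJ)/def2-TZVP.

The last question concerns the two ends of the path, `COc1cccc(/C=C/COC(=S)SC)c1` and `C=C[C@H](SC(=O)SC)c1cccc(OC)c1`. I begin with a -7.4 kcal/mol reaction energy at B3LYP-D3(BJ)/def2-SVP in the gas phase, in electronic energy, between the reactant and the product, each at its lowest located minimum. Next I note a -4.8 kcal/mol reaction energy at B3LYP/6-31G(d)//B3LYP-D3(BJ)/def2-SVP in the gas phase, in electronic energy, between the reactant and the product, each at its lowest located minimum. I finish with a -9.4 kcal/mol reaction energy at PBE0-D3(BJ)/def2-TZVP//B3LYP-D3(BJ)/def2-SVP in the gas phase, in electronic energy, between the reactant and the product, each at its lowest located minimum.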